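Here is the problem for the whiteboard: `C[C:1]#[C:6][CH:7]=[CH2:4].N=[CH2:9]>>[H]/N=[CH:9]\[C:1](C)=[C:6]=[CH:7][CH3:4]`. How high is the barrier, and what kind of transition state does the reaction have? We want the answer in the following convention. Bond orders (Wiberg, IAO basis) and IAO charges are ours, at B3LYP-D3(BJ)/def2-SVP on the geometries of the RGD1 data set. The saddle point and the energies are that set's own: electronic energies at B3LYP-D3/TZVP in the gas phase, each side as the set optimised it, each molecule on its own. The set assigned the saddle point to this reaction with a trained classifier, and it reports no path followed from it at a DFT level.

Let us read the structures. The enyne `C[C:1]#[C:6][CH:7]=[CH2:4]` has a methyl group on C1, a triple bond from C1 to C6, a single bond from C6 to C7, and a double bond from C7 to the methylene end C4. The imine `N=[CH2:9]` carries H9 on C9. In the product `[H]/N=[CH:9]\[C:1](C)=[C:6]=[CH:7][CH3:4]`, C9 is bonded to C1 and the former H9 is bonded to C4. So C9-C1 forms, C4-H9 forms, and C9-H9 breaks. In the carbon chain, C1-C6 drops to a double bond, C7-C6 rises to a double bond, and C4-C7 drops to a single bond, which gives the allene unit of the product. The reacting atoms C9, C1, C6, C7, C4 and H9 close a ring of six atoms at the transition state.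

What does that ring look like at the saddle point? The optimised structure has C4-H9 at 1.45 Å and C9-C1 at 1.95 Å and C9-H9 at 1.36 Å at the transition state. How far has each of the three forming and breaking bonds come? In shares of bond order, C9-C1 has made 49% of its change in bond order, C9-H9 has made 47% of its change in bond order, and C4-H9 has made 45% of its change in bond order. Is the hydrogen handed over evenly between its two carbons? We find that at the transition state, C9-H9 and C4-H9 are about equally far along. And the two new bonds against each other? Here C9-C1 and C4-H9 are about equally far along at the transition state. Does the chain show the same stage? It has C1-C6 with a bond order of 2.22 at the transition state, C7-C6 with a bond order of 1.50 and C4-C7 with a bond order of 1.34. What kind of transition state is this, then? By these shares, on average the three forming and breaking bonds stand at 47% of their change in bond order, and the saddle point is central.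

Now the energies. How high is the climb? The calculation gives a barrier above the separate reactants that comes to 53.6 kcal/mol. And the reaction energy? The computed result is a -30.7 kcal/mol reaction energy. And the way back? It has a reverse barrier of 84.2 kcal/mol above the product.

In short: a barrier of 53.6 kcal/mol above the separate reactants at B3LYP-D3/TZVP; a central transition state.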